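When the nitrone `C=CC[N+](=C)[O-]` meets the alkene `C=C(C#N)C#N`, which of the two possible ring closures has the lower barrier, and how do the two transition states differ?

Start with the groups as drawn. In `C=CC[N+:8](=[CH2:3])[O-:9]`, N8 bears an allyl group and carries the formal positive charge, and its two reacting neighbours are O9, with the formal negative charge, and the methylene end C3. In `N#C[C:6](C#N)=[CH2:2]`, both cyano groups sit on C6, while C2 is a bare methylene end. The nitrone offers the two ends C3 and O9, the alkene offers the two ends C2 and C6, so they can pair in two ways.

On the substituted carbon at carbon path, `C=CC[N+:8](=[CH2:3])[O-:9].N#C[C:6](C#N)=[CH2:2]>>C=CC[N:8]1[CH2:3][C:6](C#N)(C#N)[CH2:2][O:9]1`, C3-C6 forms and O9-C2 forms. The carbon with the two cyano groups ends up bonded to C3 in `C=CC[N:8]1[CH2:3][C:6](C#N)(C#N)[CH2:2][O:9]1`, a ring of five atoms running N8, C3, C6, C2, O9. On the substituted carbon at oxygen path, `C=CC[N+:8](=[CH2:3])[O-:9].N#C[C:6](C#N)=[CH2:2]>>C=CC[N:8]1[CH2:3][CH2:2][C:6](C#N)(C#N)[O:9]1`, C3-C2 forms and O9-C6 forms. That carbon ends up bonded to O9 in `C=CC[N:8]1[CH2:3][CH2:2][C:6](C#N)(C#N)[O:9]1`, a ring of five atoms running N8, C3, C2, C6, O9. On both paths C3-N8 drops to a single bond, and C6-C2 drops to a single bond as well. At either transition state the reacting atoms form a ring of five atoms.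

The forecaster reasoned that the nitrone would act as the donor through O9 and that the two cyano groups would make C2 the acceptor site of the alkene. It reasoned that O9 should reach for C2 and that negative charge would then gather on C6 between the cyano groups. The forecaster thought that C3 would then close onto C6. The forecaster argued that the other pairing would put the electrophilic end of the nitrone onto the electrophilic end of the alkene and that this mismatch would work against bond formation. The forecaster expected that the substituted carbon at carbon path would have the lower barrier and that a clear gap would separate the two paths.

Energies are given in electronic energy at ωB97M-V/def2-TZVP//B3LYP-D3(BJ)/def2-SVP in the gas phase, unless something else is named, and a barrier is counted from the separated molecules. The blind forecast that the substituted carbon at carbon path would have the lower barrier holds: the barrier in electronic energy above the separated molecules at ωB97M-V/def2-TZVP//B3LYP-D3(BJ)/def2-SVP in the gas phase on the substituted carbon at carbon path, -3.1 kcal/mol, is lower than that on the substituted carbon at oxygen path, 4.0 kcal/mol. On the size of the separation, the blind forecast of 5.0 kcal/mol for the gap by which the substituted carbon at carbon path would lie below the other, both barriers taken in electronic energy above the separated molecules at ωB97M-V/def2-TZVP//B3LYP-D3(BJ)/def2-SVP in the gas phase, came out 2.1 kcal/mol too small.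

Set side by side, the barrier in electronic energy above the separated molecules at ωB97M-V/def2-TZVP//B3LYP-D3(BJ)/def2-SVP in the gas phase of the substituted carbon at carbon path lies 7.1 kcal/mol below that of the substituted carbon at oxygen path. The substituted carbon at carbon path is favoured over the substituted carbon at oxygen path, of the paths computed. For the two products, the reaction energy in electronic energy between the separate, relaxed molecules of the two sides at ωB97M-V/def2-TZVP//B3LYP-D3(BJ)/def2-SVP in the gas phase on the substituted carbon at carbon path, -32.7 kcal/mol, is lower than that on the substituted carbon at oxygen path, -30.3 kcal/mol.

The transition states come next. By bond order is meant the Wiberg bond order in the IAO basis, at B3LYP-D3(BJ)/def2-SVP. On the substituted carbon at carbon path, the bonds to watch are C3-C6 and O9-C2. Here C3-C6 stands at 23% of its change in bond order at the transition state of the substituted carbon at carbon path, and O9-C2 stands at 59% of its change in bond order. Put as a relation between the two bonds, at the transition state of the substituted carbon at carbon path, C3-C6 is less advanced than O9-C2. Over both bonds, the two forming bonds have made 41% of their change in bond order on average at the transition state of the substituted carbon at carbon path. As for its place on the path, the transition state of the substituted carbon at carbon path is central.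

Turning to the substituted carbon at oxygen path, the bonds to watch are C3-C2 and O9-C6. Here C3-C2 stands at 47% of its change in bond order at the transition state of the substituted carbon at oxygen path, and O9-C6 stands at 19% of its change in bond order. C3-C2 is further along than O9-C6 at the transition state of the substituted carbon at oxygen path. Over both bonds, the two forming bonds have made 33% of their change in bond order on average at the transition state of the substituted carbon at oxygen path. As for the place of this structure on the path, the transition state of the substituted carbon at oxygen path is early.

Placing the two structures next to each other, the mean share of their change in bond order that the two forming bonds have made at the transition state of the substituted carbon at carbon path, 41%, is larger than that at the transition state of the substituted carbon at oxygen path, 33%. The remaining measure is synchronicity, and the synchronicity at the transition state of the substituted carbon at oxygen path, 0.58, and that at the transition state of the substituted carbon at carbon path, 0.55, are about the same.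

One further pair of barriers remains: the barrier in electronic energy above the separated molecules at B3LYP-D3(BJ)/def2-SVP in the gas phase on the substituted carbon at carbon path, -6.2 kcal/mol, is lower than that on the substituted carbon at oxygen path, -3.0 kcal/mol.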